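`N#C[C@H:8]([F:2])[CH2:5][SiH3:6]`

C8 carries the fluorine F2, a cyano group and one hydrogen, and next to it C5 carries the silicon Si6, which bears three hydrogens of its own. The step as drawn: `N#C[C@H:8]([F:2])[CH2:5][SiH3:6]>>N#C[CH:8]=[CH2:5].[F:2][SiH3:6]`. The step drawn here, read from left to right, is a four-centre beta-elimination of a 2-substituted ethylsilane.

The left side is one molecule, `N#C[C@H:8]([F:2])[CH2:5][SiH3:6]`, with C8 as its stereocentre and C5 as a methylene carbon, the two joined by a single bond. The right side is two molecules: acrylonitrile, `[CH2:5]=[CH:8]C#N`, and fluorosilane, `[F:2][SiH3:6]`. Si6-F2 is the new bond on the product side, and it makes up the whole link between the two atoms of fluorosilane's heavy skeleton. Si6-C5 breaks, and C8-F2 breaks. C5-C8 rises to a double bond, with C5 as the methylene end of the alkene. The stereocentre at C8 is gone on the product side. The cyano group stands on the carbon that gives up fluorine, and the carbon that gives up silicon has only hydrogens besides C8.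

Everything here is at B3LYP-D3(BJ)/def2-SVP in the gas phase, the geometries and harmonic frequencies too; in this class one molecule becomes two; both reaction energies are differences between the separate, relaxed molecules of the two sides, product side less reactant side; 298.15 K, every species an ideal gas at 1 atm. This step's reaction energy: -13.7 kcal/mol in electronic energy, -26.4 kcal/mol in free energy; the correction is -12.7 kcal/mol. The entropy term alone comes to -11.0 kcal/mol: two molecules move and turn freely where one did, and what was vibration is now free motion; the rest of the correction, -1.7 kcal/mol, is zero-point energy and thermal enthalpy. Across all classes, over 8,144 computed steps in which one molecule becomes two (none larger than 24 non-hydrogen atoms), -15.1 kcal/mol is the median correction, and from -17.1 kcal/mol to -13.3 kcal/mol lie four in five; without a class to go by, the estimate is the electronic reaction energy less 15.1 kcal/mol, give or take 2.0 kcal/mol. That margin comes from the steps counted, most of which lose a small molecule, and does not hold for every class: many steps that split a molecule take off about 18 kcal/mol. For the 158 steps counted in this class alone the correction has a median of -13.3 kcal/mol and spans -14.4 kcal/mol to -12.7 kcal/mol in four cases of five; the step told here stands at the upper end of that range. To estimate the reaction energy in free energy of a further step of this class, take 13.3 kcal/mol off its electronic reaction energy and allow 1.1 kcal/mol (how far that range reaches from its median); such a margin covers the correction alone and says nothing of how accurate either reaction energy is. The coarser rule, worked on this step, gives -28.8 kcal/mol where the calculation has -26.4 kcal/mol: 2.4 kcal/mol apart, outside the coarser rule's margin of 2.0 kcal/mol. The class's rule yields -13.7 kcal/mol less 13.3 kcal/mol, that is -27.0 kcal/mol, and leaves 0.6 kcal/mol to the computed -26.4 kcal/mol: inside the class's margin of 1.1 kcal/mol; the nearer estimate is the class's.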